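Reading `O[CH3:9].C=[C:6]=[N:1][CH:7]=[O:3]>>C=[C:6](/[N:1]=[CH:7]\[OH:3])[CH2:9]O` from the left: in the first partner the hydroxyl group and H9 both sit on C9. In the second, C6 stands between a methylene end and N1, and N1 carries the formyl group, with C7 double-bonded to O3. Comparing the two sides, C9-C6 forms, O3-H9 forms, and C9-H9 breaks. That makes two new bonds and one lost. C7-O3 drops to a single bond, C7-N1 rises to a double bond, and C6-N1 drops to a single bond. The methylene end on C6 stays as drawn, and the hydroxyl group stays on C9, now joined to C6. Going around C9, H9, O3, C7, N1 and C6, the reacting atoms form a ring of six atoms at the saddle point.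

That saddle point and the minima on both sides were optimised at B3LYP-D3(BJ)/def2-SVP in gas phase; B3LYP/def2-SVP and M06-2X/def2-TZVP are single points on those geometries. Open questions for this one step: what does the dispersion term do to the barrier? What happens to the number at M06-2X? And how high is the barrier at each of the three levels?

One convention before any energy: what follows is electronic energy at B3LYP-D3(BJ)/def2-SVP in the gas phase wherever nothing else is named, with each barrier counted from the separated molecules.

Take the dispersion term first: at B3LYP-D3(BJ)/def2-SVP, in electronic energy, the D3(BJ) dispersion term lowers the barrier, counted from the separated molecules, by 5.3 kcal/mol. Next comes the single point at the third level: set against B3LYP-D3(BJ)/def2-SVP, M06-2X/def2-TZVP//B3LYP-D3(BJ)/def2-SVP raises the barrier, counted from the separated molecules, by 5.9 kcal/mol, both in electronic energy in the gas phase.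

Now the barriers themselves, in the same order of levels: with the saddle point and the minima on both sides kept as optimised at B3LYP-D3(BJ)/def2-SVP, the barrier in electronic energy above the separated molecules in the gas phase comes to 34.3 kcal/mol at B3LYP-D3(BJ)/def2-SVP, 39.7 kcal/mol at B3LYP/def2-SVP and 40.2 kcal/mol at M06-2X/def2-TZVP.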